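What the forecaster could see was limited to the drawn structures, the bonds that change, the level of theory, the medium and the questions put to it. No energy, no distance and no bond order from the calculation lay before it. The two molecules are `[O-:9][N+:3]#[C:6]Cl` and `[CH2:2]=[CH:5]C(=O)OCC#N`, and the product is `N#CCOC(=O)[C@@H:5]1[CH2:2][C:6](Cl)=[N:3][O:9]1`; partner A is `[O-:9][N+:3]#[C:6]Cl`, which bears N3, C6 and O9, and partner B is `[CH2:2]=[CH:5]C(=O)OCC#N`, which bears C2 and C5. Read off the drawings, two bonds form: C6-C2 is a new bond between the chlorine-bearing carbon and the methylene end of the alkene, and O9-C5 is a new bond between the oxide oxygen and the alkene carbon that carries the ester group. The triple bond C6-N3 drops to a double bond, and the double bond C2-C5 drops to a single bond. The product ring, as drawn, has five members and contains O9, N3, C6, C2 and C5.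

From these structures the forecaster reasoned that the chlorine on the one partner and the ester on the other would leave the pair without a pronounced mismatch. It reasoned that the barrier should therefore be an ordinary one for a ring closure of this kind. The forecaster thought that the ester would take up negative charge gathering on its carbon, so that the carbon-carbon contact should be the tighter of the two at the saddle point. It expected the carbon-oxygen contact to be the wider one. The forecaster judged that both separations would still stand well beyond their values in the ring, and that the alkene would be only partly pyramidalised. From this, and from an expected release of energy, the forecaster concluded that the saddle point should lie on the reactant side of the path.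

The geometry comes before the energies. In the optimised saddle point the reacting atoms form a ring of five atoms, with the ester carbonyl group s-cis to the C2-C5 double bond, and the path has a single stage. The carbon-carbon contact shows a C6-C2 distance of 2.24 Å at the transition state, to be set beside a C6-C2 distance of 1.50 Å at the product end of the path. On this distance, the blind forecast of 2.15 Å for C6-C2 at the transition state is 0.09 Å shorter than the calculated value and counts as a hit. For the second contact the calculation finds an O9-C5 distance of 2.47 Å, against an O9-C5 distance of 1.46 Å at the product end of the path. The blind forecast of 2.45 Å for O9-C5 at the transition state is 0.02 Å shorter than the calculated value and counts as a hit.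

How far the bonding has moved is a separate question from the distances, and it needs a definition: by bond order is meant the Wiberg bond order in the IAO basis, at B3LYP-D3(BJ)/def2-SVP. At the saddle point, C6-C2 stands at 26% of its change in bond order at the transition state, and O9-C5 stands at 17% of its change in bond order. Among the bonds of the two partners themselves, the saddle point has a bond order of 2.07 for C6-N3 and a bond order of 1.66 for C2-C5. As a single figure for the new bonds, the two forming bonds have made 21% of their change in bond order on average. Regarding the place of the saddle point on the path, the blind forecast that the transition state would be early holds: the transition state is early.

The energies remain, and their convention is stated once: what follows is electronic energy at ωB97M-V/def2-TZVP on geometries from B3LYP-D3(BJ)/def2-SVP in the gas phase wherever nothing else is named, with each barrier counted from the separated molecules. For the ring closure as a whole the computed result is a -56.9 kcal/mol reaction energy in electronic energy between the separate, relaxed molecules of the two sides at ωB97M-V/def2-TZVP//B3LYP-D3(BJ)/def2-SVP in the gas phase. A decomposition is available at the level of the geometries: the 11.0 kcal/mol of electronic energy to distort partner A, the 2.2 kcal/mol of electronic energy to distort partner B and the electronic interaction energy of -12.2 kcal/mol between them add up to the barrier of 1.0 kcal/mol in electronic energy above the separated molecules at B3LYP-D3(BJ)/def2-SVP in the gas phase. Between the two partners, the electronic distortion energy of partner B at B3LYP-D3(BJ)/def2-SVP in the gas phase, 2.2 kcal/mol, is smaller than that of partner A, 11.0 kcal/mol. The refined single-point energies yield a barrier in electronic energy above the separated molecules at ωB97M-V/def2-TZVP//B3LYP-D3(BJ)/def2-SVP in the gas phase that comes to 5.8 kcal/mol. Against that figure, the blind forecast of 12.0 kcal/mol for the barrier in electronic energy above the separated molecules at ωB97M-V/def2-TZVP//B3LYP-D3(BJ)/def2-SVP in the gas phase lies 6.2 kcal/mol over the calculated value.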